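As drawn, the reactant `N/[CH:1]=[CH:8]/[CH:2]=[C:6]=[O:7]` is a chain of four carbons. An amino group and the hydrogen H1 sit on C1, which is doubly bonded to C8. A single bond joins C8 to C2, and C2 opens the cumulated unit that runs through C6 to the terminal oxygen O7. The products are `N[C:1]#[CH:8]` and `[OH:7][C:6]#[CH:2]`. To reach them, C1-H1 breaks, O7-H1 forms and C8-C2 breaks. The atoms C1, H1, O7, C6, C2 and C8 make up the ring of six atoms through which the hydrogen passes.

A blind forecast was made from these structures alone. The forecaster reasoned that the amino lone pair is delocalized along the chain into the carbonyl end (probably a mistake, since a ketene's C=O π bond lies at right angles to the chain's π system) and that this stabilizes the reactant. It thought that both acetylenic products carry little stabilization, so the transition state should lie late. The forecaster argued that the amino group enriches C1 in electrons, so that the loosening of C1-H1 should come first; that premise is probably mistaken, since in an enamine it is the far carbon, here C8, that is enriched. The oxygen was thought to be a weak acceptor, so O7-H1 was expected to consolidate only afterwards. The cleavage of the carbon-carbon bond was expected to trail the hydrogen motion, which should divide the path into two stages. The forecaster judged that making two acetylenes is intrinsically demanding and that the assumed stabilization of the reactant would add to the cost of the barrier.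

Two conventions are needed for the path itself. On energies, barriers are counted from the minimum at the reactant end of the path; unless something else is named they are given in electronic energy, in the gas phase, at B3LYP-D3(BJ)/def2-SVP. On the bonds, by bond order is meant the Wiberg bond order in the IAO basis.

What to look at near the reactant end is the distance from H1 to the oxygen and the state of the central carbon-carbon link. The calculation gives the following position of the atoms: 26% into the stretch of the path in which the bonds change, the electronic energy at B3LYP-D3(BJ)/def2-SVP in the gas phase stands at 51.8 kcal/mol above the minimum at the reactant end of the path; O7-H1 is 1.72 Å long (bond order 0.05), C1-H1 is 1.08 Å long (0.87), C8-C2 is 1.88 Å long (0.80).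

The next thing to look at is the hydrogen between its two partners, at the top of the profile. According to the calculation, the transition state lies at 75% of the stretch of the path in which the bonds change. There, 75% into the stretch of the path in which the bonds change, the electronic energy at B3LYP-D3(BJ)/def2-SVP in the gas phase stands at 94.6 kcal/mol above the minimum at the reactant end of the path; O7-H1 is 1.17 Å long (bond order 0.48), C1-H1 is 1.42 Å long (0.36), C8-C2 is 2.50 Å long (0.22). For the two bonds to hydrogen, the calculation finds that at the transition state, O7-H1 and C1-H1 are about equally far along. The forecast that the cleavage of C8-C2 would trail the hydrogen motion does not hold: the cleavage runs ahead of it.

On the position of the saddle point: the blind forecast that the transition state would be late holds: judged by how far the bond changes have come, the transition state is late. On the sequence of the two bonds to H1: the forecast that C1-H1 would change before O7-H1 along the path stays open: the calculation does not settle it. On the division of the path: the forecast that the path would run in two stages does not hold: along the path the bonds change in one stage.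

There remains the height of the climb. The calculation gives a 94.6 kcal/mol barrier in electronic energy above the minimum at the reactant end of the path at B3LYP-D3(BJ)/def2-SVP in the gas phase. On the same geometries it gives a 96.0 kcal/mol barrier in electronic energy above the minimum at the reactant end of the path at ωB97M-V/def2-TZVP//B3LYP-D3(BJ)/def2-SVP in the gas phase. On this quantity, the blind forecast of 58.0 kcal/mol for the barrier in electronic energy above the minimum at the reactant end of the path at B3LYP-D3(BJ)/def2-SVP in the gas phase came out 36.6 kcal/mol too low.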